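The drawing fixes what sits on each reacting atom: `C/[N+:3]([O-:7])=[CH:8]/C1CC1.c1cc([C:2]#[CH:6])co1>>C[N:3]1[O:7][CH:6]=[C:2](c2ccoc2)[C@@H:8]1C1CC1`. On the left, C8 carries a cyclopropyl group and one hydrogen and is doubly bonded to N3. N3 holds a formal positive charge, a methyl group and O7, which holds the formal negative charge. In the other molecule, C2 carries a furan ring, joined through a ring carbon that is not bonded to the ring oxygen. C6 is the terminal carbon of the triple bond and carries one hydrogen. Two bonds form, C8-C2 and O7-C6. C8-N3 drops to a single bond. C2-C6 is triple on the left and double on the right. The product holds a five-membered ring of N3, O7, C6, C2 and C8, with the methyl group on N3, the furan ring on C2 and the cyclopropyl group on C8.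

The step drawn here, read from left to right, is a 1,3-dipolar cycloaddition of a nitrone to an alkyne.

The saddle point of this step and the minima on both sides were optimised at B3LYP-D3(BJ)/def2-SVP in gas phase; each further level is a single point on those structures. How high does the barrier stand at each level? How large is the reaction energy? And how far does each barrier lie from the one at the level of the optimisation? The drawn structures leave all three questions open.

For the energies of this discussion, what follows is electronic energy at B3LYP-D3(BJ)/def2-SVP in the gas phase, with each barrier counted from the separated molecules, wherever nothing else is named. Starting from the optimised structures, the calculation gives a barrier of 9.5 kcal/mol above the separated molecules, in electronic energy at B3LYP-D3(BJ)/def2-SVP in the gas phase. The single points come one functional after another: the two built on the functional of the optimisation stand at the head, and the other two come next. The first of them comes to a barrier of 18.6 kcal/mol above the separated molecules, in electronic energy at B3LYP/def2-SVP//B3LYP-D3(BJ)/def2-SVP in the gas phase. The second gives a barrier of 14.7 kcal/mol above the separated molecules, in electronic energy at B3LYP-D3(BJ)/def2-TZVP//B3LYP-D3(BJ)/def2-SVP in the gas phase. The third yields a barrier of 11.0 kcal/mol above the separated molecules, in electronic energy at M06-2X/6-31G(d)//B3LYP-D3(BJ)/def2-SVP in the gas phase. The fourth arrives at a barrier of 16.7 kcal/mol above the separated molecules, in electronic energy at ωB97X-D/def2-TZVP//B3LYP-D3(BJ)/def2-SVP in the gas phase.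

Now the two ends of the step. For the separated reactants and the product, the calculation has a reaction energy of -49.7 kcal/mol between the separate, relaxed molecules of the two sides, in electronic energy at B3LYP-D3(BJ)/def2-SVP in the gas phase. The first two single points yield a reaction energy of -41.0 kcal/mol between the separate, relaxed molecules of the two sides, in electronic energy at B3LYP/def2-SVP//B3LYP-D3(BJ)/def2-SVP in the gas phase and a reaction energy of -41.0 kcal/mol between the separate, relaxed molecules of the two sides, in electronic energy at B3LYP-D3(BJ)/def2-TZVP//B3LYP-D3(BJ)/def2-SVP in the gas phase. The remaining two yield a reaction energy of -55.4 kcal/mol between the separate, relaxed molecules of the two sides, in electronic energy at M06-2X/6-31G(d)//B3LYP-D3(BJ)/def2-SVP in the gas phase and a reaction energy of -47.4 kcal/mol between the separate, relaxed molecules of the two sides, in electronic energy at ωB97X-D/def2-TZVP//B3LYP-D3(BJ)/def2-SVP in the gas phase.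

What remains is the distance of each barrier from the one at the level of the optimisation, taken in the same order. Going from B3LYP-D3(BJ)/def2-SVP to B3LYP/def2-SVP//B3LYP-D3(BJ)/def2-SVP, in electronic energy in the gas phase, raises the barrier, counted from the separated molecules, by 9.1 kcal/mol. Next, going from B3LYP-D3(BJ)/def2-SVP to B3LYP-D3(BJ)/def2-TZVP//B3LYP-D3(BJ)/def2-SVP, in electronic energy in the gas phase, raises the barrier, counted from the separated molecules, by 5.2 kcal/mol. For the third single point, going from B3LYP-D3(BJ)/def2-SVP to M06-2X/6-31G(d)//B3LYP-D3(BJ)/def2-SVP, in electronic energy in the gas phase, raises the barrier, counted from the separated molecules, by 1.5 kcal/mol. Finally, going from B3LYP-D3(BJ)/def2-SVP to ωB97X-D/def2-TZVP//B3LYP-D3(BJ)/def2-SVP, in electronic energy in the gas phase, raises the barrier, counted from the separated molecules, by 7.2 kcal/mol.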